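`Cc1ccc(/[CH:6]=[CH:3]\[CH2:5][SiH3:7])cc1`

As drawn, the reacting atoms carry few groups. Silicon, Si7, holds three hydrogens and is bonded to the methylene carbon C5. C5 is bonded to the alkene carbon C3, which bears one hydrogen, and C3 is doubly bonded to C6, which bears one hydrogen and a para-methylphenyl group. The reactant is `Cc1ccc(/C=C\C[SiH3])cc1`, or, with its reacting atoms labelled, `Cc1ccc(/[CH:6]=[CH:3]\[CH2:5][SiH3:7])cc1`. Its alkene is drawn Z: the aryl group on C6 and the methylene carbon C5 stand on the same side of the double bond. The six-membered aromatic ring is joined directly to C6, and its methyl group stands para to that point of attachment.

The reaction is `Cc1ccc(/[CH:6]=[CH:3]\[CH2:5][SiH3:7])cc1>>Cc1ccc([C@H:6]([CH:3]=[CH2:5])[SiH3:7])cc1`. In this step the silyl group passes from one end of the three-carbon unit to the other: Si7-C6 forms, Si7-C5 breaks, C5-C3 rises to a double bond, and C3-C6 drops to a single bond. Every carbon of the unit keeps its hydrogens, and silicon keeps its three.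

The product is `[CH2:5]=[CH:3][C@H:6]([SiH3:7])c1ccc(C)cc1`. The para-methylphenyl group stays on C6, which now carries that group, the silyl group, one hydrogen and C3. These are four different groups, and the product is drawn with one defined configuration at this new stereocentre. C3 and C5 make up a terminal vinyl group attached to C6, with C5 as its methylene end. The Z double bond of the reactant has given way to this terminal alkene.

This reaction's class has a card, which rests on 33 reactions of our own computing; each is, as drawn, a 1,3-silyl shift of an allylsilane, and has a path that joins its two ends; all of them start from an (E)- or (Z)-3-substituted allylsilane with three hydrogens on silicon, an (E)-3-substituted allyldimethylsilane, or an (E)-crotylsilane with two hydrogens and an aryl or tert-butyl group on silicon; the same holds of this reaction, which is not one of them. A barrier counts from the minimum at the reactant end of the path; all energies are electronic, at ωB97M-V/def2-TZVP//B3LYP-D3(BJ)/def2-SVP in the gas phase. The card's barriers have a median of 47.1 kcal/mol, which is the card's estimate for this reaction; eight of ten lie between 45.4 kcal/mol and 49.9 kcal/mol. How far such an estimate carries, the members show: left out in turn and given the median of the others, they are missed by 1.8 kcal/mol on the mean; for 76% of them the estimate lies within two kcal/mol. For this reaction the calculation gives a barrier of 47.9 kcal/mol. That lies inside the span of the card's middle eight tenths. The estimate missed by 0.8 kcal/mol, too low; that is smaller than the card's mean error of 1.8 kcal/mol. At the saddle point, for Si7-C6 eight of ten of the card's reactions have 2.29 Å to 2.40 Å; their median, the estimate, is 2.36 Å, and the calculation gives 2.40 Å, 0.04 Å from it; for Si7-C5 eight of ten of the card's reactions have 2.33 Å to 2.49 Å; their median, the estimate, is 2.37 Å, and the calculation gives 2.41 Å, 0.04 Å from it. The saddle point is central, judged by how far the bond changes have come.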